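Notes to self on the formyl shift in `C/[C:9](=[N:6]\O)[C@H:1](O)[CH:8]=O`, which goes to `C/C(=C/O)N(O)C=O`.

On seeing the structures, the forecaster thought of an acyl migration. It pictured the formyl carbon partly bonded to both the carbon it leaves and the nitrogen it joins. The forecaster reasoned that the nitrogen lone pair would have to donate into the migrating carbon as the old bond stretches. It thought that the hydroxyl group on the carbinol carbon would help to loosen that bond by supporting the developing enol. The forecaster argued that a unimolecular, geometrically constrained shift should cost a good deal of energy, and it expected the gain from making a formamide and an enol to keep that cost from being extreme. For the geometry, the forecaster assumed a symmetrically bridged arrangement. The breaking bond was expected to be stretched past a single bond, and the forming bond was expected to be still long. The forecaster judged that breaking and forming would be equally advanced and that the driving force would be moderate, so it expected a transition state midway along the path.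

What the drawings fix, for my own bookkeeping. C8 is the aldehyde carbon, attached to C1, which carries the hydroxyl group. C9 carries the methyl group and is double-bonded to N6, the oxime nitrogen. In the step C8-N6 forms and C1-C8 breaks. C1-C9 rises to a double bond, and C9-N6 drops to a single bond. The reacting atoms C1, C9, N6 and C8 form a ring of four atoms at the transition state. The path runs in one stage.

Geometry comes next, starting with the new bond. The optimised saddle point has C8-N6 measuring 1.47 Å at the transition state, against C8-N6 measuring 1.37 Å at the product end of the path. The blind forecast of 1.90 Å for C8-N6 at the transition state was 0.43 Å too long. The old bond starts with C1-C8 measuring 1.52 Å at the reactant end of the path, and the saddle point shows C1-C8 measuring 2.02 Å at the transition state. For this length, the forecast of 2.02 Å for C1-C8 was exactly right, which counts as a hit.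

Then the energy. Convention for everything below: barriers are counted from the minimum at the reactant end of the path; unless something else is named they are given in electronic energy, in the gas phase, at M06-2X/def2-TZVP//B3LYP-D3(BJ)/def2-SVP. The climb comes out as a barrier of 46.8 kcal/mol in electronic energy above the minimum at the reactant end of the path at B3LYP-D3(BJ)/def2-SVP in the gas phase. A second functional on the same geometries yields a barrier of 50.5 kcal/mol in electronic energy above the minimum at the reactant end of the path at ωB97M-V/def2-TZVP//B3LYP-D3(BJ)/def2-SVP in the gas phase. The reference value for these notes is a barrier of 49.8 kcal/mol in electronic energy above the minimum at the reactant end of the path at M06-2X/def2-TZVP//B3LYP-D3(BJ)/def2-SVP in the gas phase. On the height of the climb: the blind forecast of 35.0 kcal/mol for the barrier in electronic energy above the minimum at the reactant end of the path at M06-2X/def2-TZVP//B3LYP-D3(BJ)/def2-SVP in the gas phase was 14.8 kcal/mol too low. The two ends of the path are separated by a -2.0 kcal/mol reaction energy in electronic energy between the minima at the two ends of the path at M06-2X/def2-TZVP//B3LYP-D3(BJ)/def2-SVP in the gas phase.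

Finally, how far has each bond come at the saddle point? One definition is needed here: by bond order is meant the Wiberg bond order in the IAO basis, by charge the IAO charge, at B3LYP-D3(BJ)/def2-SVP. The calculation finds a bond order of 0.89 for C8-N6 at the transition state and a bond order of 0.45 for C1-C8. The two bonds that only change order show a bond order of 1.17 for C1-C9 and a bond order of 1.48 for C9-N6. In terms of progress, C8-N6 stands at 73% of its change in bond order, while C1-C8 stands at 54% of its change in bond order. On average the two forming and breaking bonds stand at 63% of their change in bond order. The charges are worth writing down in pairs. N6 carries -0.14 e on N6 at the reactant end of the path and 0.09 e on N6 at the transition state. C8 carries 0.26 e on C8 at the reactant end of the path and 0.20 e on C8 at the transition state. As to where the saddle point lies along the path, the blind forecast that the transition state would be central does not hold: this is a late transition state.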